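What actually changes in this step, `[c:9]1cc(C=C2C(OC(c3ccccc3)OC2=O)=O)cc(C)c1OC[CH:1]=[CH2:2]>>c1c(C=C2C(=O)OC(OC2=O)c2ccccc2)c[c:9]2c(OC[CH:1][CH2:2]2)c1C`?

Start with the labels. C2-C9 forms: C9 is the ring carbon that carries the open valence in the reactant, and C2 is the terminal methylene carbon of the allyl group. C2-C1 drops to a single bond, from the double bond drawn in the reactant. No bond on the drawing breaks.

The drawing shows a six-membered ring closure by an aryl radical on an allyl group.

Now look at what surrounds those atoms. C9 has the oxygen-bearing ring carbon as a neighbour, and that oxygen is tied through a methylene group to C1. In the product as drawn, C1 carries the open valence. A methyl group sits on the ring that holds C9, next to the oxygen-bearing carbon. Opposite that carbon stands the side chain: a carbon-carbon double bond leading to a second ring with two carbonyl groups and a phenyl group. Both groups are drawn unchanged on the two sides.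

How far apart are C2 and C9 at the saddle? The computation yields C2-C9 measuring 2.31 Å at the saddle. Beside that stands C2-C9 measuring 1.51 Å at the path's product end.

And what about C2-C1 across the three pictures? The optimised structures have a C2-C1 distance of 1.32 Å in the path's first minimum, C2-C1 measuring 1.34 Å in the transition structure and C2-C1 measuring 1.48 Å at the end of the path.

That leaves the energy: how high is the barrier, and where does the step finish? For these energies, the zero is the starting minimum, with gas-phase free energy (298 K, 1 atm, low modes treated after Grimme). Both energies and geometries rest on OrbMol v2 (a neural network potential).

The ring closure has a barrier of 9.0 kcal/mol. Overall, the step comes with a -36.6 kcal/mol reaction energy, between the two end minima. A single initial conformer lies behind the barrier. The potential imitates ωB97M-V with def2-TZVPD.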